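`C=C/[CH:3]=[N+:9](/C)[O-:7].N#CC[C:5]#[CH:4]>>C=C[C@H:3]1[N:9](C)[O:7][C:5](CC#N)=[CH:4]1`

`C=C/[CH:3]=[N+:9](/C)[O-:7].FC(F)[C:5]#[CH:4]>>C=C[C@@H:3]1[N:9](C)[O:7][C:5](C(F)F)=[CH:4]1`

The two reactions drawn here belong to one class: read from left to right, each is a 1,3-dipolar cycloaddition of a nitrone to an alkyne.

The single change between the two structures is the group on C5 of the alkyne: the cyanomethyl member carries a methylene with a cyano group on it, and the difluoromethyl member carries a carbon with two fluorines and one hydrogen. Everything else in the drawings is shared, except the configuration drawn at C3 of the product, which is arbitrary: each reaction gives both enantiomers. The nitrone is the same molecule in both: C3 is doubly bonded to N9, N9 holds a methyl group and O7, N9 has the formal positive charge and O7 the negative one, and a vinyl group hangs on C3. The alkyne in each is terminal, with C4 carrying the hydrogen and C5 the varied group. In both members two new bonds form, C3-C4 and O7-C5. C3-N9 drops to a single bond, and C4-C5 goes from a triple to a double bond. The varied group sits directly on a reacting atom: C5, the carbon that takes the new bond to O7. Each product is a neutral five-membered ring running C3, C4, C5, O7, N9, with the vinyl group on C3 and the methyl group on N9.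

A gap is called only where it is larger than 1.0 kcal/mol; the zero of both barriers is the separated molecules; the numbers compared are electronic energies at B3LYP-D3(BJ)/def2-SVP; both media are asked on one set of geometries, optimised in the gas phase. For the cyanomethyl member the barrier in the gas phase is 7.8 kcal/mol, for the difluoromethyl member it is 7.1 kcal/mol; at 0.7 kcal/mol apart the two are too close to call. The cyanomethyl member comes to a barrier of 10.4 kcal/mol in a conductor-like polarizable continuum model of toluene, the difluoromethyl member to one of 9.2 kcal/mol: the two lie 1.2 kcal/mol apart, and the difluoromethyl member has the lower barrier. Between the gas phase and the conductor-like model of toluene the two barriers move by +2.6 kcal/mol (the cyanomethyl member) and +2.1 kcal/mol (the difluoromethyl member): the gap (the difluoromethyl member's barrier less the cyanomethyl member's) goes from -0.7 kcal/mol to -1.2 kcal/mol and so moves by 0.5 kcal/mol. Taking the counted pairs of the class together, 266 pairs of 274 reactions, by size, the median move is 2.2 kcal/mol for a barrier and 0.2 kcal/mol for a gap, and eight gaps of ten move by 0.4 kcal/mol or less; where the gap is called in the gas phase, in 183 pairs, the order holds in the conductor-like model of toluene in 173, turns in none and is too close to call in 10; this pair is among those counted. Turning to a further pair of the class, the gap in the conductor-like model of toluene is usually found within 0.4 kcal/mol of the gap in the gas phase; against a gap's 0.2 kcal/mol, a barrier's own median move is 2.2 kcal/mol: twice as much or more; these numbers are on the change of medium alone, not on how true the continuum model is. Here the gap moves by 0.5 kcal/mol and so lies beyond the 0.4 kcal/mol that eight of ten keep; and an order that cannot be called in the gas phase is called in the conductor-like model of toluene: the lower barrier is the difluoromethyl member's.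

How often such an estimate holds was counted on some computed cases of the class; for further cases it may hold less often.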